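Here is our molecule on the board: `CC(C)[C@@H]([C:2](=[O:3])[NH:8][c:7]1cncc[cH:6]1)[NH:5]C(=O)c1ccc2c(c1)OCCO2`. We begin at the far end, at the benzene ring fused to the dioxane ring, and step through the first carbonyl to N5, which carries H5. From N5 we reach the alpha carbon with its isopropyl branch, and then C2, which bears O3. C2 is bonded to N8, which holds H8 and, through C7, the pyridine ring; our moving part is C2-N8. No bond forms or breaks: this is a rotation about the bond from carbon to nitrogen in an N-aryl amide. Before the turn C7 stands on the side of O3, and after the turn H8 does. Coordinates and energies rest on OrbMol v2, which is a neural network potential.

The forecaster, seeing only the drawing, took C2-N8 for a secondary amide bond with partial double-bond character and the start for the favoured arrangement, with the aryl group lying away from the alpha carbon and its isopropyl branch and the ring coplanar with the amide. The hydrogen on C6, made more acidic by the electron-poor ring, seemed able to touch O3 as well. At the end, the forecaster reasoned, the aryl group was pushed against the alpha carbon, the ring had to twist out of plane and lose both conjugation and its contact with O3, the dipoles aligned less well, and H5 offered only slight compensation. At the transition state the forecaster saw the lone pair of N8 leave the carbonyl and the nitrogen pyramidalise. That lost amide resonance seemed partly repaid, as the lone pair could feed the electron-poor ring, which put the barrier below that of an alkyl amide. The isolated molecule also had no surroundings to favour its polar starting form, which trimmed the barrier further. The axis, the forecaster judged, would stretch almost to a single bond.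

Gas-phase electronic energy is meant, measured from the starting form, save where noted. We read a climb of 17.5 kcal/mol in electronic energy to the saddle point and a barrier of 17.7 kcal/mol in free energy at 298 K, low modes after Grimme. The barrier is that of a single initial conformer. On the barrier in electronic energy the forecaster said 16.5 kcal/mol, which is 1.0 kcal/mol too low. We also write down a barrier of 15.0 kcal/mol in electronic energy for the way back. The end lies 2.5 kcal/mol above the start in electronic energy; in free energy at 298 K, the end minus the start is 3.3 kcal/mol. The guess for end minus start in electronic energy, 4.0 kcal/mol, came out 1.5 kcal/mol too high.

Now the axis itself. C2-N8 moves from 1.36 Å before the turn to 1.46 Å in the transition state and to 1.38 Å after the turn. The guess of 1.43 Å for the axis at the transition state proved 0.03 Å too short. At the saddle point C2-O3 measures 1.20 Å; it is 1.22 Å before the turn and 1.21 Å after the turn. The angle sum at N8 moves from 360° through about 335° at the saddle point to 359°. Only one of the two paths over the top was computed. At the transition state C7 and H8 straddle the carbonyl plane and lean toward O3. The torsion O3-C2-N8-H8 passes from about 180° through 71° at the saddle point to about 5°. The dihedral angle O3-C2-N8-C7 reads -56° at the saddle point, against about 0° before the turn and about -165° after the turn.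

Where do the two amide hydrogens go as N8 turns? At the saddle point the contact H5···N8 comes to 2.2 Å; it is 3.2 Å before the turn and 3.0 Å after the turn. The distance H8···N5 goes from 2.2 Å through 3.4 Å at the saddle point to 3.8 Å. The potential aims to copy ωB97M-V in def2-TZVPD. Last, we look at the pyridine ring. A turn about N8-C7 comes with the motion. The tilt about N8-C7, counted from flat, goes from about 0° before the turn to about 45° at the transition state and to about 45° after the turn.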